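`CC[C:5]1=[C:6](Cl)[C:8](=[O:9])[C:4](=[O:7])[O:10]1>>CC[C:5]([C:6](Cl)=[C:8]=[O:9])=[O:10].[C-:4]#[O+:7]`

`CC(=O)c1ccc([C:5]2=[C:6](Cl)[C:8](=[O:9])[C:4](=[O:7])[O:10]2)cc1>>CC(=O)c1ccc([C:5]([C:6](Cl)=[C:8]=[O:9])=[O:10])cc1.[C-:4]#[O+:7]`

The two reactions shown share their class: either one, taken from left to right as drawn, is a loss of carbon monoxide from a furan-2,3-dione to an alpha-oxoketene.

The ethyl member and the 4-acetylphenyl member differ in one group, the substituent on C5: an ethyl group in the ethyl member, a 4-acetylphenyl group in the 4-acetylphenyl member. The left-hand side of each reaction is a single molecule built on a five-membered ring. Its ring atoms are C5, C6, C8, C4 and O10, in that sequence, with O10 closing back onto C5. C6 carries chlorine and is double-bonded to C5, C8 carries the carbonyl oxygen O9, and C4 carries the carbonyl oxygen O7. The right-hand side of each reaction is two molecules: carbon monoxide, made of C4 and O7, and an open chain in which O10 is the carbonyl oxygen on C5 and C6 links C5 to C8, which ends in O9. Two bonds are gone on the right-hand side, O10-C4 and C4-C8, and with them the ring. O10-C5 rises to a double bond, C8-C6 rises to a double bond, C4-O7 rises to a triple bond, and C6-C5 drops to a single bond. The changed group sits directly on C5, an atom whose bonds change: at a ring carbon on the left-hand side, at the carbonyl carbon of the open chain on the right-hand side. In the ethyl member, C5 bears the methylene carbon of the ethyl group, and the methyl end stands one atom further off. In the 4-acetylphenyl member, C5 bears a carbon of the benzene ring, and the acetyl group stands further off, para to that carbon.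

Structures are not part of the comparison: reactants and products are the gas-phase ones in both media; either member's reaction energy is a difference between the separate, relaxed molecules of the two sides: right-hand side less left-hand side; which member has the lower, that is the more negative, reaction energy is said only for differences above 1.0 kcal/mol; the level B3LYP-D3(BJ)/def2-SVP and electronic energy are common to the four reaction energies.

For the reaction energy in the gas phase the calculation returns 24.9 kcal/mol for the ethyl member and 28.8 kcal/mol for the 4-acetylphenyl member; the ethyl member's reaction energy is the lower of the two, by 3.9 kcal/mol.

The reaction energies in a conductor-like polarizable continuum model of toluene are 26.1 kcal/mol (the ethyl member) and 29.8 kcal/mol (the 4-acetylphenyl member); the difference comes to 3.7 kcal/mol, and the lower value belongs to the ethyl member.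

On paper, the 4-acetylphenyl member's reaction forwards and the ethyl member's backwards add up to an exchange, whose energy is the 4-acetylphenyl member's reaction energy less the ethyl member's.

Putting the conductor-like model of toluene in place of the gas phase shifts the ethyl member's reaction energy by +1.2 kcal/mol and the 4-acetylphenyl member's by +1.0 kcal/mol; the difference was +3.9 kcal/mol and becomes +3.7 kcal/mol: a change of 0.2 kcal/mol.

From 235 reactions of this class 341 pairs were formed and counted: by size, reaction energies shift by 0.9 kcal/mol in the median and differences change by 0.2 kcal/mol; eight in ten differences change by no more than 0.5 kcal/mol; for the 196 pairs that can be ranked in the gas phase, the ranking in the conductor-like model of toluene is the same in 190, reversed in none and too close to call in 6; this pair was itself counted.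

Looking ahead to the next pair of this class, the difference in the conductor-like model of toluene can be put equal to the one in the gas phase, a rule that is off by 0.5 kcal/mol or less eight times out of ten; in 190 of the 196 ranked pairs the lower member stays the same; single reaction energies are shifted at least twice as much, 0.9 kcal/mol against 0.2 kcal/mol in the median; the accuracy of the continuum model is not what these counts test.

This pair: a change of 0.2 kcal/mol in the difference, within the 0.5 kcal/mol that covers eight pairs in ten; and the ethyl member keeps the lower reaction energy from the gas phase to the conductor-like model of toluene.

How often such an estimate holds was counted on some computed cases of the class; for further cases it may hold less often.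

B3LYP-D3(BJ)/def2-SVP puts the gas-phase reaction energies too high: on the same geometries ωB97M-V/def2-TZVP gives +18.3 kcal/mol for the ethyl member and +20.1 kcal/mol for the 4-acetylphenyl member.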